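`C[CH:3](C)[S:6][S@@:4](C)=[O:8]`

The question is which bonds change in this step and where the step stands in its class. C3 carries two methyl groups and the hydrogen H3, and its fourth bond goes to S6; S6 is joined to S4, which bears a methyl group and the doubly bonded oxygen O8. The step as drawn is `C[CH:3](C)[S:6][S@@:4](C)=[O:8]>>C[C:3](C)=[S:6].C[S:4][OH:8]`. The step drawn here, read from left to right, is a syn elimination of a thiosulfinate over five centres, giving a thiocarbonyl compound and a sulfenic acid. The left side is one molecule, the thiosulfinate `C[CH:3](C)[S:6][S@@:4](C)=[O:8]`. The right side holds two molecules: the thiocarbonyl compound `C[C:3](C)=[S:6]`, which contains C3 and S6, and the sulfenic acid `C[S:4][OH:8]`, which contains S4, O8 and H3. The five centres run H3, C3, S6, S4, O8 and back to H3. H3-O8 is the new bond on the product side, while H3-C3 and S6-S4 are gone. H3 passes from C3 to O8. C3-S6 rises to a double bond and S4-O8 drops to a single bond. All energies are electronic energies in the gas phase; a reaction energy is the difference between the separate, relaxed molecules of the two sides; the geometries come from B3LYP-D3(BJ)/def2-SVP and stay the same at both levels. This step's reaction energy is 4.5 kcal/mol at B3LYP/def2-SVP and 11.3 kcal/mol at B3LYP-D3(BJ)/def2-SVP: the reaction energy shifts by +6.8 kcal/mol. For this class (83 counted steps), shifts run from +6.1 kcal/mol to +8.6 kcal/mol in eight cases of ten, with a median of +7.3 kcal/mol; this step is among those counted and lies inside that span. For a further step of this class, the reaction energy at B3LYP-D3(BJ)/def2-SVP is estimated as the one at B3LYP/def2-SVP plus 7.3 kcal/mol, usually to within 1.3 kcal/mol (how far that span reaches from its median); it is the shift's spread that the margin measures: how near either level comes to the true value is another matter. This step by the rule: 4.5 kcal/mol plus 7.3 kcal/mol comes to 11.8 kcal/mol; at B3LYP-D3(BJ)/def2-SVP the calculation gives 11.3 kcal/mol; the difference, 0.5 kcal/mol, is inside the margin.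

How often such an estimate holds was counted on some computed cases of the class; for further cases it may hold less often.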